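Follow the reaction `CC[N-:7]/[N+:9](C)=[N:6]/C.CC(=O)[C:8]#[CH:3]>>CC[N:7]1[N:9](C)[N:6](C)[CH:3]=[C:8]1C(C)=O` along its path from the reactant end to the product end.

Two bonds have to be made, N6-C3 and N7-C8, and as drawn none has to break. N6-N9, a double bond on the left, drops to a single bond, and C3-C8, a triple bond on the left, is a double bond on the right. In `CC[N-:7]/[N+:9](C)=[N:6]/C` N7 carries the ethyl group and the formal negative charge, the central N9 carries a methyl group and the formal positive charge, and N6 carries the other methyl group. In `[CH:3]#[C:8]C(C)=O` C3 is the terminal carbon with its hydrogen, and C8 carries the acetyl group. In `CC[N:7]1[C:8](C(C)=O)=[CH:3][N:6](C)[N:9]1C` N6 is bonded to C3 and N7 to C8, N9 stays bonded to both N6 and N7, and the formal charges are gone. That makes a five-membered ring of three nitrogens and two carbons.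

As drawn, from left to right, this step is a 1,3-dipolar cycloaddition of an azimine to an alkyne.

The drawn structures name the bonds; they leave open where the transition state lies and how the two new bonds are timed against each other. For the changes in these bonds, the bond orders are of Wiberg's kind, in the IAO basis. For the energies, the level is B3LYP-D3(BJ)/def2-SVP in the gas phase and the energies are given in electronic energy, unless something else is named; a barrier is counted from the complex of the two partners.

Where does the transition state lie? The transition state lies at 27% of the stretch of the path in which the bonds change. The atoms to look at there are N6 with C3 and N7 with C8: at 27% of the stretch of the path in which the bonds change the electronic energy at B3LYP-D3(BJ)/def2-SVP in the gas phase is 14.9 kcal/mol above the complex of the two partners, with N6-C3 at 1.77 Å (bond order 0.56), N7-C8 at 2.76 Å (0.14). How far have the bond changes come at the transition state? Judged by how far the bond changes have come at the transition state, 30% on average (under 40% early, over 60% late), the transition state is early; the per cent of the stretch says where it lies on the way, which is another measure.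

How high is the barrier? The computed height is a barrier in electronic energy above the complex of the two partners at B3LYP-D3(BJ)/def2-SVP in the gas phase that comes to 14.9 kcal/mol. Beside it stands a barrier in electronic energy above the complex of the two partners at ωB97M-V/def2-TZVP//B3LYP-D3(BJ)/def2-SVP in the gas phase that comes to 19.0 kcal/mol.

Do the two new bonds change together or one after the other? Along the path N6-C3 changes before N7-C8. In numbers, N6-C3 reaches half of its change at 28% of the stretch of the path in which the bonds change, and N7-C8 reaches half of its change at 62% of that stretch. Along the path the bonds change in one stage.

Then look again at N7-C8 beside N6-C3: at 76% of the stretch of the path in which the bonds change the electronic energy at B3LYP-D3(BJ)/def2-SVP in the gas phase is 9.5 kcal/mol below the complex of the two partners, with N6-C3 at 1.43 Å (bond order 1.06), N7-C8 at 1.81 Å (0.76). The point at 76% of that stretch is not the path's end: its energy stands 43.5 kcal/mol above the minimum at the product end of the path. The calculation gives a -53.0 kcal/mol reaction energy in electronic energy between the minima at the two ends of the path at B3LYP-D3(BJ)/def2-SVP in the gas phase.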